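Which bonds have to be made and broken to get from one side to the other in `O=C(C(F)(F)F)[C:6]#[N+:5][S-:2].C[CH:1]=[O:3]>>C[C@H:1]1[C:6](C(=O)C(F)(F)F)=[N:5][S:2][O:3]1`?

Two bonds have to be made, C6-C1 and S2-O3. What gets broken is one part of each multiple bond: C6-N5 drops from a triple bond to a double bond, and C1-O3 drops to a single bond. As drawn, from left to right, this step is a 1,3-dipolar cycloaddition of a nitrile sulfide to a carbonyl group. This way round is one of two ways in which these two partners could add; calculation alone does not settle which way such partners take in an experiment.

Now take the molecules one at a time. One reactant is the nitrile sulfide `O=C([C:6]#[N+:5][S-:2])C(F)(F)F`, a chain of C6, N5 and S2 that ends in sulfur. It carries a formal positive charge on N5 and a formal negative charge on S2. A trifluoroacetyl group sits on C6, with its three fluorines on the carbon next to its own carbonyl group. The other reactant is acetaldehyde, `C[CH:1]=[O:3]`, whose carbonyl group is made up of C1 and O3. A methyl group and a hydrogen sit on C1.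

The right side holds one neutral molecule, `C[C@@H:1]1[O:3][S:2][N:5]=[C:6]1C(=O)C(F)(F)F`, with a five-membered ring of C1, C6, N5, S2 and O3. Neither N5 nor S2 bears a formal charge there. C1 is a stereocentre in this product, and the drawing gives it one configuration.

Throughout this class two molecules become one; the two reaction energies told here are taken between the separate, relaxed molecules of the two sides, as the product side's energy less the reactant side's; geometries, harmonic frequencies and energies are all computed at B3LYP-D3(BJ)/def2-SVP in the gas phase; free energies are for ideal gases at 298.15 K, each species at 1 atm. In electronic energy the reaction energy is -21.8 kcal/mol, in free energy -3.5 kcal/mol: this step's correction comes to +18.3 kcal/mol. +15.8 kcal/mol is the entropy term by itself: two freely moving molecules have become one, which trades translation and rotation for vibration; the remaining +2.5 kcal/mol of the correction comes from zero-point energy and thermal enthalpy. Over all 22,021 computed steps in which two molecules become one, whatever their class, none larger than 28 non-hydrogen atoms, the middle one of the corrections is +18.1 kcal/mol; four in five stay between +16.1 kcal/mol and +19.7 kcal/mol; for a step whose class is not counted, that gives: electronic reaction energy plus 18.1 kcal/mol, margin 2.0 kcal/mol. That margin comes from the classes counted, most of them cycloadditions, and does not hold for every class: many steps that join two molecules add only about 15 kcal/mol. Within the class, over 63 counted steps, the correction has its median at +17.1 kcal/mol; +15.7 kcal/mol to +18.1 kcal/mol holds four of five; the step told here stands over that range. To estimate the reaction energy in free energy of a further step of this class, add 17.1 kcal/mol to its electronic reaction energy and allow 1.4 kcal/mol, that range's farthest reach from its median; what the margin covers is the correction's spread, not the error of a reaction energy. For this step the coarser estimate is -3.7 kcal/mol, the computed value -3.5 kcal/mol: 0.2 kcal/mol away, inside the coarser rule's margin of 2.0 kcal/mol. Worked with the class's median, -21.8 kcal/mol plus 17.1 kcal/mol comes to -4.7 kcal/mol, 1.2 kcal/mol from the computed -3.5 kcal/mol, inside the class's margin of 1.4 kcal/mol; here the coarser rule comes nearer; since the class's margin is the longer side of the class's range, a step beyond the end nearer the median can still lie inside that margin. This step's electronic reaction energy is better taken from ωB97M-V/def2-TZVP, which on the same geometries gives -35.1 kcal/mol.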